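`Brc1ccc(-[c:6]2[cH:10]cc[c:7]([O:4][CH2:11][CH:2]=[CH2:8])[cH:5]2)cc1`

A: One bond forms and one breaks: C5-C8 forms, O4-C11 breaks. The reactant is `[CH2:8]=[CH:2][CH2:11][O:4][c:7]1cc[cH:10][c:6](-c2ccc(Br)cc2)[cH:5]1` and the product is `[CH2:11]=[CH:2][CH2:8][C@@H:5]1[C:7](=[O:4])C=C[CH:10]=[C:6]1c1ccc(Br)cc1`. In the reactant, C5 is the ring carbon between C7, which bears O4, and C6, which bears the bromophenyl group.

B: Which other bonds have to change?

A: C7-O4 rises to a double bond, C11-C2 rises to a double bond, and C2-C8 drops to a single bond. In the ring, C5-C7 and C6-C5 drop to single bonds, and C10-C6 rises to a double bond. In the product, C5 carries a hydrogen and the three-carbon chain, attached through C8.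

B: What shape do the reacting atoms take at the saddle point?

A: At the saddle point, six of the labelled atoms form a ring, O4, C11, C2, C8, C5 and C7, and that ring is a chair; C10-C6 lies outside it. The saddle point and the minima on both sides were optimised at B3LYP-D3(BJ)/def2-SVP, and every other level here is a single point on those geometries.

B: Then two things are open. How high is the barrier at the level of the geometry, and how far does the number differ at the other levels? And what reaction energy goes with each?

A: Energies are given in electronic energy at B3LYP-D3(BJ)/def2-SVP in the gas phase, unless something else is named, and a barrier is counted from the reactant at its lowest located minimum. The climb to the chair comes out as a barrier in electronic energy above the reactant at its lowest located minimum at B3LYP-D3(BJ)/def2-SVP in the gas phase that comes to 33.4 kcal/mol. Across the whole step the calculation has a reaction energy of 9.0 kcal/mol in electronic energy between the separate, relaxed molecules of the two sides at B3LYP-D3(BJ)/def2-SVP in the gas phase.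

B: And PBE0-D3(BJ)/def2-SVP?

A: On those geometries the calculation yields a barrier in electronic energy above the reactant at its lowest located minimum at PBE0-D3(BJ)/def2-SVP//B3LYP-D3(BJ)/def2-SVP in the gas phase that comes to 36.6 kcal/mol. For the two sides of the step it yields a reaction energy of 9.0 kcal/mol in electronic energy between the separate, relaxed molecules of the two sides at PBE0-D3(BJ)/def2-SVP//B3LYP-D3(BJ)/def2-SVP in the gas phase. In electronic energy in the gas phase, the change from B3LYP-D3(BJ)/def2-SVP to PBE0-D3(BJ)/def2-SVP//B3LYP-D3(BJ)/def2-SVP raises the barrier, counted from the reactant at its lowest located minimum, by 3.1 kcal/mol.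

B: And M06-2X/def2-TZVP?

A: On the same geometries there is a barrier in electronic energy above the reactant at its lowest located minimum at M06-2X/def2-TZVP//B3LYP-D3(BJ)/def2-SVP in the gas phase that comes to 40.9 kcal/mol. Next comes a reaction energy of 11.8 kcal/mol in electronic energy between the separate, relaxed molecules of the two sides at M06-2X/def2-TZVP//B3LYP-D3(BJ)/def2-SVP in the gas phase. In electronic energy in the gas phase, the change from B3LYP-D3(BJ)/def2-SVP to M06-2X/def2-TZVP//B3LYP-D3(BJ)/def2-SVP raises the barrier, counted from the reactant at its lowest located minimum, by 7.5 kcal/mol.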